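Take the reactant end of the path and read only what is drawn. The reaction is `C[S@:1](=O)[O:8][CH2:9][C:3]#[C:4]c1ccccc1>>C[S@:1](=O)(=[O:8])[C:4](c1ccccc1)=[C:3]=[CH2:9]`. The step drawn here, read from left to right, is a [2,3] rearrangement of a propargyl sulfinate to an allenyl sulfone. On the left, S1 carries a methyl group, a doubly bonded oxygen and O8. O8 is joined to the methylene carbon C9, C9 to C3, and C3 is triple-bonded to C4, which bears the phenyl ring. S1 has no bond to C4 on this side. On the right, S1 holds C4 and the methyl group and carries two doubly bonded oxygens, one of them O8; C4 still bears the phenyl ring, and C3 stands between C4 and C9 with a double bond to each. So two bonds are at stake as drawn: C4-S1 forms and C9-O8 breaks. In the same drawing, C3-C9 and O8-S1 rise to double bonds, and C4-C3 is triple on the left and double on the right. At the transition state S1, O8, C9, C3 and C4 form a ring of five atoms.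

A drawing names bonds. Their timing and the height of the path stay open. Barriers are counted from the minimum at the reactant end of the path; unless something else is named they are given in electronic energy, in the gas phase, at B3LYP-D3(BJ)/def2-SVP. Bond orders are Wiberg bond orders in the IAO basis and charges are IAO charges.

Do the two bonds change together, or one after the other? Along the path C4-S1 changes before C9-O8. How wide is the gap between them? C4-S1 is half changed at 35% of the stretch of the path in which the bonds change, and C9-O8 is half changed at 60% of that stretch. The path runs in one stage.

Where on this stretch does the transition state sit? The transition state lies at 51% of the stretch of the path in which the bonds change. Turn to C4-S1 and C9-O8: 50% into the stretch of the path in which the bonds change, the electronic energy at B3LYP-D3(BJ)/def2-SVP in the gas phase stands at 32.5 kcal/mol above the minimum at the reactant end of the path; C4-S1 is 1.97 Å long (bond order 0.58), C9-O8 is 1.61 Å long (0.69). How high is the summit? The calculation gives the step a 32.5 kcal/mol barrier in electronic energy above the minimum at the reactant end of the path at B3LYP-D3(BJ)/def2-SVP in the gas phase. Beside it stands a 26.6 kcal/mol barrier in electronic energy above the minimum at the reactant end of the path at ωB97M-V/def2-TZVP//B3LYP-D3(BJ)/def2-SVP in the gas phase. Which of the two bonds has come further at the transition state? C4-S1 is further along than C9-O8 at the transition state. And is that transition state early, central or late? Judged by how far the bond changes have come at the transition state, 55% on average (under 40% early, over 60% late), the transition state is central; the per cent of the stretch says where it lies on the way, which is another measure.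

What is left of C9-O8 at the last point of the stretch? 100% into the stretch of the path in which the bonds change, the electronic energy at B3LYP-D3(BJ)/def2-SVP in the gas phase stands at 10.9 kcal/mol above the minimum at the reactant end of the path; C4-S1 is 1.89 Å long (bond order 0.67), C9-O8 is 2.57 Å long (0.03). The point at 100% of that stretch is not the path's end: its energy stands 10.7 kcal/mol above the minimum at the product end of the path. The calculation finds a 0.2 kcal/mol reaction energy in electronic energy between the minima at the two ends of the path at B3LYP-D3(BJ)/def2-SVP in the gas phase. A basis as small as def2-SVP describes oxidised sulfur poorly. This step's reaction energy is better taken from ωB97M-V/def2-TZVP, which on the same geometries gives -13.0 kcal/mol. In electronic energy the step is therefore downhill, not uphill.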